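Look at what sits on the reacting atoms in `CO[C:2](C)=[C:4]=O.C1CC([CH:6]=[O:1])C1>>CO[C@@:2]1(C)[C:4](=O)[O:1][C@@H:6]1C1CCC1`. As drawn, from left to right, this step is a [2+2] cycloaddition of a ketene with a carbonyl compound to a beta-lactone.

Take the ketene on the left. What does C2 carry? A methoxy group and a methyl group, and a double bond joins it to C4. And C4? It bears neither carbon substituent nor hydrogen: its other partner is the ketene oxygen, held by a double bond of its own. So C4 stands in the middle of two adjacent double bonds.

Now the other molecule, an aldehyde. C6 carries one hydrogen, the doubly bonded O1 and a cyclobutyl group, attached through a ring carbon. That cyclobutane ring has four carbons, and none of its bonds is among those that change.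

Which bonds do change? Two bonds form. C2-C6 is a new bond between the ketene carbon with the methoxy and methyl groups and the aldehyde carbon. C4-O1 is a new bond between the central ketene carbon and the aldehyde oxygen. C2-C4 drops to a single bond, and C6-O1 drops to a single bond. The ketene oxygen keeps its double bond to C4.

What is new in the product? A ring of four atoms, C2, C4, O1 and C6, closed by the two new bonds. C4 is now the carbonyl carbon of a cyclic ester, C2 bears the methoxy and methyl groups as a ring atom, and C6 bears the hydrogen and the cyclobutyl group. C2 and C6 are both stereocentres, each with its configuration drawn.

Counted from the separated molecules: electronic energies, gas phase, geometries from B3LYP-D3(BJ)/def2-SVP throughout. -1.2 kcal/mol: by so much this step's barrier moves from M06-2X/def2-TZVP, 15.9 kcal/mol, to ωB97M-V/def2-TZVP, 14.7 kcal/mol. In its class, 357 steps computed alike, the same change comes to -0.9 kcal/mol in the median and to between -1.3 kcal/mol and 0.0 kcal/mol in eight of ten: this step lies inside that span. In eight of ten or more of these steps the class's median, added to the barrier at M06-2X/def2-TZVP, gave the barrier at ωB97M-V/def2-TZVP to within 0.9 kcal/mol: on a next step of the class computed alike allow for that much. For this step the sum is 15.0 kcal/mol and the barrier at ωB97M-V/def2-TZVP 14.7 kcal/mol: 0.3 kcal/mol apart, within the allowance.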